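`C[C:8]1(O)[NH:2][C:7](=O)[CH2:5]1`

Groups first, straight off the drawing: C8 carries a methyl and a hydroxyl group, C7 a carbonyl oxygen, N2 one hydrogen and C5 two hydrogens, in the reaction `C[C:8]1(O)[NH:2][C:7](=O)[CH2:5]1>>[H]/[N:2]=[C:8](\C)O.O=[C:7]=[CH2:5]`. A class means here the same pattern of bonds that form, break or change their order, between the same elements; its members are steps of two public data sets, computed anew. The reactant is one neutral molecule, a four-membered lactam, and its ring runs N2, C7, C5, C8 and back to N2. C7 is the amide carbon, bonded to N2 on one side and to C5 on the other. C8 is the other ring carbon, and it bears no hydrogen: its four neighbours are N2, C5, the methyl carbon and the hydroxyl oxygen. C5 is a methylene carbon between C7 and C8, and N2 also lies between C7 and C8, so C7 and C8 are not bonded to each other, and neither are N2 and C5. Keep this straight: all four bonds of the ring take part, in two kinds of change. Two ring bonds break, and they share no atom: C8-C5 breaks and N2-C7 breaks. That cuts the ring into two pairs of atoms, N2 with C8 and C5 with C7, so one molecule becomes two. No new bond joins atoms that were apart in the reactant, and no hydrogen changes its atom. The methyl group, the hydroxyl group and the carbonyl oxygen stay on their atoms. C8-N2 rises to a double bond, which gives `[H]/[N:2]=[C:8](\C)O`, with the hydrogen on N2 and the methyl and hydroxyl groups on C8. C5-C7 rises to a double bond, which gives ketene, `O=[C:7]=[CH2:5]`, with C7 now doubly bonded to both C5 and its oxygen. Geometries from B3LYP-D3(BJ)/def2-SVP; on them electronic energies in the gas phase, barriers from the minimum at the reactant end of the path. +0.9 kcal/mol: by so much this step's barrier moves from M06-2X/def2-TZVP, 52.5 kcal/mol, to ωB97M-V/def2-TZVP, 53.4 kcal/mol. Eight of ten of the 85 steps of its class computed alike show a move between -0.3 kcal/mol and +1.7 kcal/mol, with a median of +0.6 kcal/mol: this step lies inside that span. A next step of this class computed alike: its barrier at M06-2X/def2-TZVP plus the class's median, give or take 1.1 kcal/mol, is what to expect at ωB97M-V/def2-TZVP: it held in eight of ten or more of these steps. On this step itself 52.5 kcal/mol with the median added gives 53.1 kcal/mol, 0.3 kcal/mol from the 53.4 kcal/mol at ωB97M-V/def2-TZVP: within that allowance; taken as it is, the barrier at M06-2X/def2-TZVP misses that at ωB97M-V/def2-TZVP by 0.9 kcal/mol; this step is one of the 85 steps counted.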